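`FC(F)(F)[C:10]([CH:9]=[C:6]=[O:5])=[O:1].CCC[CH:2]=[O:7]`

What does swapping the phenyl group on C10 for a trifluoromethyl group do to this ring closure?

Let me begin with what stays the same in both reactions. The aldehyde `CCCC=O` is the partner each time. The other molecule always has C10 bearing O1 and joined through C9 to C6, and C6 bears O5. Here is the reaction with the trifluoromethyl group: `FC(F)(F)[C:10]([CH:9]=[C:6]=[O:5])=[O:1].CCC[CH:2]=[O:7]>>CCC[C@@H:2]1[O:1][C:10](C(F)(F)F)=[CH:9][C:6](=[O:5])[O:7]1`. The phenyl partner is `O=C=CC(=O)c1ccccc1`.

Read the drawing from left to right. Two bonds form, O1-C2 and C6-O7. Each product holds a six-membered ring. In the same step, C2-O7, O1-C10 and C9-C6 each drop to a single bond, and C10-C9 rises to a double bond.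

The one thing that differs is the group on C10. C10 is an end of neither forming bond. It stands right next to O1, and O1 takes up the new bond to C2. Three questions are open. How high is the barrier with each group? What does each transition state look like, beginning at O1? And where does each reaction end?

Unless something else is named, an energy here is an electronic energy at ωB97M-V/def2-TZVP on geometries from B3LYP-D3(BJ)/def2-SVP in the gas phase, and a barrier is counted from the separated molecules. Now the barrier itself. For this pair, going from the phenyl member to the trifluoromethyl member lowers the barrier in electronic energy above the separated molecules at ωB97M-V/def2-TZVP//B3LYP-D3(BJ)/def2-SVP in the gas phase by 1.7 kcal/mol, from 2.7 kcal/mol to 1.0 kcal/mol.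

Turn next to the transition states, with the structures still in view. The charges are IAO charges and the bond orders are of Wiberg's kind, in the IAO basis, at B3LYP-D3(BJ)/def2-SVP. The transition state is early in both members. The changed group sits on C10, and O1 is bonded to C10. The atom to ask about now is O1, one end of the new O1-C2 bond. What charge does it carry in each member? The charge on O1 at the transition state of the trifluoromethyl member, -0.43 e, is more positive than that at the transition state of the phenyl member, -0.46 e.

What about the progress of the two new bonds, and the atoms C6, C2 and O7? The two members are about the same in the mean share of their change in bond order that the two forming bonds have made, the charge on C6, the charge on C2 and the charge on O7, all at the transition state. How evenly do the bonds change in each member? The synchronicity at the transition state of the trifluoromethyl member, 0.53, is smaller than that at the transition state of the phenyl member, 0.73.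

Where does each reaction end, counted from its separate molecules? The reaction energy in electronic energy between the separate, relaxed molecules of the two sides at ωB97M-V/def2-TZVP//B3LYP-D3(BJ)/def2-SVP in the gas phase for the phenyl member, -32.9 kcal/mol, and that for the trifluoromethyl member, -32.2 kcal/mol, are about the same. Finally, the barrier in electronic energy above the separated molecules at B3LYP-D3(BJ)/def2-SVP in the gas phase for the phenyl member, -2.2 kcal/mol, is higher than that for the trifluoromethyl member, -4.1 kcal/mol.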